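How high is the climb when the two ends of this chain meet? We put the step on the board: `C[C:9](=[CH2:4])[CH-:3][N+:8]#[C:7]c1ccccc1Cl>>C[C:9]1=[CH:3][N:8]=[C:7](c2ccccc2Cl)[CH2:4]1`. The step drawn here, read from left to right, is a 1,5-electrocyclisation of a C-vinyl nitrile ylide. Let us read the left side slowly. C7 carries the aryl ring with its chlorine and is triply bonded to N8, which bears the formal plus charge. N8 is joined to C3, the carbon with the formal minus charge. C3 is joined to C9, which holds a methyl group and a double bond to C4, a methylene end. The right side holds a five-membered ring. We need one new bond, C7-C4, and the drawing shows nothing breaking. C3-C9 rises to a double bond, C9-C4 drops to a single bond, and C7-N8 goes from triple to double as drawn.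

By bond order is meant the Wiberg bond order in the IAO basis, by charge the IAO charge, at B3LYP-D3(BJ)/def2-SVP. Now our questions. How close are C7 and C4 at the saddle point? How much of the bonding change has happened there? Does charge shift between those two atoms on the way up?

The optimised saddle point has C7-C4 measuring 2.44 Å at the transition state, and the path ends with C7-C4 measuring 1.52 Å at the product end of the path. We read a C7-C4 bond order of 0.30 at the transition state. C7-C4 has covered 25% of the way to its product bond order. The saddle point is early. Along the carbon chain, we find a C3-C9 bond order of 1.28 at the transition state and a C9-C4 bond order of 1.57. On the two sides of N8, we find a C7-N8 bond order of 1.84 and a C3-N8 bond order of 1.42.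

What about the charges? C7 carries a charge of 0.02 e on C7 at the reactant end of the path and a charge of 0.02 e on C7 at the transition state. C4 carries a charge of -0.32 e on C4 at the reactant end of the path and a charge of -0.32 e on C4 at the transition state.

Does anything interrupt the path between the two ends? The path has a single stage.

We can now return to our opening question. The level here is ωB97M-V/def2-TZVP//B3LYP-D3(BJ)/def2-SVP in the gas phase and the kind of energy electronic energy, save where another is named; a barrier is measured from the reactant at its lowest located minimum. The climb comes out in the calculation as a barrier of 10.2 kcal/mol in electronic energy above the reactant at its lowest located minimum at ωB97M-V/def2-TZVP//B3LYP-D3(BJ)/def2-SVP in the gas phase. The ring closure ends the step with a -50.1 kcal/mol reaction energy in electronic energy between the reactant and the product, each at its lowest located minimum at ωB97M-V/def2-TZVP//B3LYP-D3(BJ)/def2-SVP in the gas phase.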